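`Cl[C:3]([CH:5]=[CH2:7])=[CH2:1].C[C:6]([N+](=O)[O-])=[CH2:4]`

Six atoms make up the ring in which the bonds change: C1, C3, C5 and C7 on one side, C4 and C6 on the other. The four-carbon side is the diene `Cl[C:3]([CH:5]=[CH2:7])=[CH2:1]`, an open chain with a double bond between C1 and C3, a second double bond between C5 and C7, and a single bond joining C3 to C5. Both ends of that chain, C1 and C7, are methylene carbons. The chlorine stands on C3, an inner carbon of the chain, and the other inner carbon, C5, carries a hydrogen. The two-carbon side is the alkene `C[C:6]([N+](=O)[O-])=[CH2:4]`, whose double bond runs between C4 and C6. C4 is a methylene end. C6 carries a methyl group and a nitro group, the latter attached through its nitrogen, which is drawn with a formal plus charge beside an oxygen with a formal minus charge.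

Two new bonds close the ring: C7-C4 forms between one end of the diene and the methylene end of the alkene, and C1-C6 forms between the other end of the diene and the carbon bearing the methyl and nitro groups. In the same step, C5-C3 rises to a double bond, C7-C5 drops to a single bond, C3-C1 drops to a single bond and C4-C6 drops to a single bond. The transition state on this path is endo.

The product `C[C@:6]1([N+](=O)[O-])[CH2:4][CH2:7][CH:5]=[C:3](Cl)[CH2:1]1` is a six-membered ring of carbons with one double bond in it. The chlorine stays on C3, which is now an alkene carbon of the ring along with C5. C1 is a ring methylene standing between C3 and C6, and C7 and C4 are neighbouring ring methylenes on the way from C5 round to C6. The methyl and nitro groups both stay on C6, a ring carbon with four different groups on it, drawn as one mirror image.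

For this reaction's class there is a card, counted over 43 reactions that we computed ourselves; as drawn, each is a Diels-Alder reaction, and each has a path that joins its two ends; all of them are computed here along the path that puts the dienophile's carbonyl, cyano or nitro group endo (under the diene, towards its two inner carbons) and places the carbon that bears it 1,3 to the diene's substituted carbon on the new ring, and pair a 2-substituted open-chain diene with a 1,1-disubstituted alkene. At ωB97M-V/def2-TZVP//B3LYP-D3(BJ)/def2-SVP in the gas phase, all energies are electronic; a barrier counts from the separated molecules. The card's median barrier is 16.9 kcal/mol, and eight of ten of its barriers lie between 14.4 kcal/mol and 19.2 kcal/mol. Tried on its own members, each left out in turn, the median of the others misses the calculated barrier by 1.6 kcal/mol on the mean; 63% of these estimates lie within two kcal/mol. For this reaction the estimate, the median of the other members, is 16.9 kcal/mol. Computed for this reaction itself, the barrier is 18.6 kcal/mol. This barrier lies inside the span in which eight of ten of the card's barriers lie. The estimate came out 1.7 kcal/mol too low, a miss about as large as the card's mean error of 1.6 kcal/mol. At the saddle point, C7-C4: between 1.98 Å and 2.11 Å in eight of ten of the card's reactions, 2.04 Å by the card's estimate, 2.12 Å in the calculation; C1-C6: between 2.44 Å and 2.68 Å in eight of ten of the card's reactions, 2.56 Å by the card's estimate, 2.45 Å in the calculation. By how far its bonds have changed, this is an early transition state.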